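`C[C:1]#[N+:3][O-:6].CC(=O)[N:5]=[C:9]=O`

How does this ring close, where on the path does the transition state lie, and how high is it?

Begin with the ring of atoms in which the bonds change: C1, N3, O6, C9 and N5, five atoms in that sequence, closing back on C1. Here is the reaction as drawn, with labels on the reacting atoms: `C[C:1]#[N+:3][O-:6].CC(=O)[N:5]=[C:9]=O>>CC(=O)[n:5]1[c:1](C)[n:3][o:6][c:9]1=O`. The step drawn here, read from left to right, is a 1,3-dipolar cycloaddition of a nitrile oxide to an isocyanate.

Let us read the two partners in turn. The left partner, `C[C:1]#[N+:3][O-:6]`, is a short chain: a methyl group on C1, C1 joined by a triple bond to N3, and N3 joined by a single bond to O6. N3 carries the formal positive charge and O6 the formal negative charge, so the two ends of the chain are C1 and O6. The right partner, `CC(=O)[N:5]=[C:9]=O`, has N5 joined by a double bond to C9, and C9 holds a terminal oxygen by a second double bond. N5 also bears an acetyl group.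

Now put the two side by side. C1 must reach N5 and O6 must reach C9, so two bonds form: C1-N5 and O6-C9. N5-C9 drops to a single bond, and C1-N3, triple on the left, is drawn double in the ring of the product, `CC(=O)[n:5]1[c:1](C)[n:3][o:6][c:9]1=O`. In that product N5 keeps its acetyl group, C1 keeps its methyl group, and C9 keeps its terminal oxygen as a carbonyl group.

To follow all this along the path we need two conventions. Here the level is B3LYP-D3(BJ)/def2-SVP in the gas phase, energies are told in electronic energy and a barrier is measured from the complex of the two partners, save where something else is named. Likewise, the charges are IAO charges and the bond orders are of Wiberg's kind, in the IAO basis.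

Where does the transition state lie? The transition state lies at 36% of the stretch of the path in which the bonds change. Now look at the gaps between C1 and N5 and between O6 and C9: the point at 36% of the stretch of the path in which the bonds change has an electronic energy at B3LYP-D3(BJ)/def2-SVP in the gas phase of 21.1 kcal/mol above the complex of the two partners, with 2.24 Å for C1-N5 (bond order 0.20), 1.93 Å for O6-C9 (0.35).

How high is this barrier? In the calculation the climb comes out as a barrier of 21.1 kcal/mol in electronic energy above the complex of the two partners at B3LYP-D3(BJ)/def2-SVP in the gas phase. Beside it stands a barrier of 20.7 kcal/mol in electronic energy above the complex of the two partners at ωB97M-V/def2-TZVP//B3LYP-D3(BJ)/def2-SVP in the gas phase.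

How far have the two forming bonds come at the transition state? At the transition state the two forming bonds stand, on average, at 25% of their change in bond order; under 40% counts as early and over 60% as late, so it is early; the per cent of the stretch measures something else, the place on the way. The path has a single stage.

Now return to the pairs C1-N5 and O6-C9: the point at 98% of the stretch of the path in which the bonds change has an electronic energy at B3LYP-D3(BJ)/def2-SVP in the gas phase of 32.9 kcal/mol below the complex of the two partners, with 1.52 Å for C1-N5 (bond order 1.02), 1.39 Å for O6-C9 (1.00). At 98% of that stretch the path is not yet at its end: the energy there lies 11.1 kcal/mol above the minimum at the product end of the path. The calculation gives a -44.0 kcal/mol reaction energy in electronic energy between the minima at the two ends of the path at B3LYP-D3(BJ)/def2-SVP in the gas phase.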